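The forecaster thought that these two ketenes should join in one concerted but lopsided event. Look at what it had in front of it.

The step drawn here, read from left to right, is a [2+2] cycloaddition of two ketenes to a 4-alkylidene beta-lactone (the diketene type).

Partner A is `CC(C)=[C:6]=[O:5]`, which bears O5 and C6, and partner B is `C[C:7](F)=[C:8]=O`, which bears C7 and C8.

What can you read off these drawings with no calculation at all? Partner A has two methyl groups on its terminal carbon, and its central carbon C6 carries the oxygen O5. Partner B has a methyl group and a fluorine on C7, and its central carbon is C8. Two bonds form, C7-C6 and C8-O5. C7-C8 drops to a single bond, and so does C6-O5. The product holds a four-membered ring. C6 keeps a double bond to the carbon with the two methyl groups, and C7 carries the methyl group and the fluorine.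

Try it yourself before you read on: commit to a barrier, two distances and a position for the saddle point. Now follow the forecaster. The forecaster reasoned that the two methyl groups should make partner A the attacker. It argued that the fluorine on C7 should make partner B the better target. In the forecaster's view C6 should lead the attack, which probably mistakes that atom's role, since a ketene's central carbon is its electrophilic site. The forecaster inferred that C7-C6 should be the more advanced bond at the transition state. It expected C8-O5 to stay considerably longer and to close later along the path.

How high should the climb be? The forecaster judged that a step of this kind would not be fast. It reasoned that bringing two molecules together would carry a penalty in free energy. It also expected the new bond between two substituted carbons to cost something.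

And the look of the saddle point? The forecaster pictured one bond partly made and the other still open. It concluded that the transition state would sit at a central position.

Now to the calculation. Before any energy appears, note that unless something else is named, an energy here is a free energy (low modes after Grimme, 1 M) at ωB97M-V/def2-TZVP on geometries from B3LYP-D3(BJ)/def2-SVP in the gas phase, and a barrier is counted from the separated molecules.

How high is the climb, then? The calculation gives a 28.3 kcal/mol barrier in free energy (low modes after Grimme, 1 M) above the separated molecules at ωB97M-V/def2-TZVP//B3LYP-D3(BJ)/def2-SVP in the gas phase. The blind forecast of 31.0 kcal/mol for the barrier in free energy (low modes after Grimme, 1 M) above the separated molecules at ωB97M-V/def2-TZVP//B3LYP-D3(BJ)/def2-SVP in the gas phase was 2.7 kcal/mol too high. The whole step comes out at a -31.0 kcal/mol reaction energy in free energy (low modes after Grimme, 1 M) between the separate, relaxed molecules of the two sides at ωB97M-V/def2-TZVP//B3LYP-D3(BJ)/def2-SVP in the gas phase.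

What does the path look like between those two ends? The path has a single stage, and its saddle point has a single imaginary frequency of 403i cm-1. Take the carbon-carbon contact there: the optimised structure has C7-C6 measuring 2.03 Å at the transition state. The forecast of 2.15 Å for C7-C6 was 0.12 Å too long, which counts as a hit. Turn now to the carbon-oxygen contact, with C8-O5 measuring 2.27 Å. The forecast of 2.45 Å for C8-O5 was 0.18 Å too long. For scale, compare C7-C6 measuring 1.52 Å at the product end of the path and C8-O5 measuring 1.38 Å. Which motion carries the imaginary mode? C7-C6 makes up 63% of the stretching of the two forming bonds in the imaginary mode, and C8-O5 makes up 37% of the stretching of the two forming bonds in the imaginary mode.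

What do the two molecules offer each other? Partner A brings the HOMO of partner A at -5.9 eV at B3LYP-D3(BJ)/def2-SVP and the LUMO of partner A at -0.8 eV at B3LYP-D3(BJ)/def2-SVP. Partner B brings the HOMO of partner B at -6.2 eV at B3LYP-D3(BJ)/def2-SVP and the LUMO of partner B at -1.9 eV at B3LYP-D3(BJ)/def2-SVP. Put those levels across from each other, and the gap from the HOMO of partner A to the LUMO of partner B at B3LYP-D3(BJ)/def2-SVP, 4.0 eV, is smaller than the gap from the HOMO of partner B to the LUMO of partner A at B3LYP-D3(BJ)/def2-SVP, 5.3 eV.

What does the charge do on the way up? First, a note on the convention: charges are IAO charges and bond orders are Wiberg bond orders in the IAO basis, at B3LYP-D3(BJ)/def2-SVP. Partner B has given up 0.25 e of charge at the transition state, and partner A has taken up 0.25 e of charge at the transition state. Judged by this flow of charge, the forecaster's guess that partner A would be the attacker and partner B the target does not hold. Two atoms of the new ring deserve a look of their own. O5 carries a charge of -0.30 e on O5 at the reactant end of the path and then a charge of -0.45 e on O5 at the transition state. C8 carries a charge of 0.38 e on C8 at the reactant end of the path and then a charge of 0.47 e on C8 at the transition state.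

How far have the bonds come at the saddle point? The two new ones show a bond order of 0.36 for C7-C6 and a bond order of 0.15 for C8-O5. The bonds inside the two ketenes, for their part, show a bond order of 1.29 for C7-C8 and a bond order of 1.57 for C6-O5. Put on a scale of progress, C7-C6 stands at 37% of its change in bond order, and C8-O5 stands at 15% of its change in bond order. The two forming bonds have made 26% of their change in bond order on average. The blind forecast that the transition state would be central does not hold: the saddle point is early.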